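Before I trust any barrier, I read the drawing: `CCS/[CH:4]=[CH:8]/[CH:3]=[CH2:9].FC[CH:6]=[O:7]>>CCS[C@H:4]1[CH:8]=[CH:3][CH2:9][C@@H:6](CF)[O:7]1`. The ethylthio group sits on C4, at one end of the diene unit, and the other end, C9, is a plain methylene end. C8 and C3, between those two ends, carry only hydrogen. On the partner, C6 is the carbonyl carbon, with the fluoromethyl group right next to it, and O7 is its oxygen.

The step drawn here, read from left to right, is a hetero-Diels-Alder reaction of a diene with a heterodienophile.

Two bonds form, C9-C6 and C4-O7. C8-C4, C9-C3 and C6-O7 each drop to a single bond, and C3-C8 rises to a double bond. The product is a six-membered ring holding one oxygen, and O7 has the carbon with the ethylthio group on one side and the carbon with the fluoromethyl group on the other. At the saddle point the reacting atoms form a ring of six atoms, and the shape is endo.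

As someone who plans routes around numbers like these, I have three questions. How high is the barrier on the way to that ring? How much energy does the step give back? And how far does each answer differ from one level of theory to the next?

The saddle point and the minima on both sides were optimised at B3LYP-D3(BJ)/def2-SVP, and every other level named here is a single point on those geometries. For what comes next, here the level is B3LYP-D3(BJ)/def2-SVP in the gas phase, energies are told in electronic energy and a barrier is measured from the separated molecules, save where something else is named. On those structures the calculation arrives at a barrier of 9.7 kcal/mol at B3LYP-D3(BJ)/def2-SVP in the gas phase, in electronic energy, above the separated molecules. Beside it stands a reaction energy of -30.6 kcal/mol at B3LYP-D3(BJ)/def2-SVP in the gas phase, in electronic energy, between the separate, relaxed molecules of the two sides.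

What becomes of these two answers if only the basis set is swapped? That swap brings a barrier of 9.6 kcal/mol at B3LYP-D3(BJ)/6-31G(d)//B3LYP-D3(BJ)/def2-SVP in the gas phase, in electronic energy, above the separated molecules, along with a reaction energy of -30.3 kcal/mol at B3LYP-D3(BJ)/6-31G(d)//B3LYP-D3(BJ)/def2-SVP in the gas phase, in electronic energy, between the separate, relaxed molecules of the two sides. Put as a shift, from B3LYP-D3(BJ)/def2-SVP to B3LYP-D3(BJ)/6-31G(d)//B3LYP-D3(BJ)/def2-SVP the barrier, counted from the separated molecules, moves by 0.1 kcal/mol: the two values count as about the same; both barriers are in electronic energy in the gas phase.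

Now the original basis set stays and the functional is swapped. This time the result is a barrier of 8.0 kcal/mol at PBE0-D3(BJ)/def2-SVP//B3LYP-D3(BJ)/def2-SVP in the gas phase, in electronic energy, above the separated molecules, and the step comes with a reaction energy of -38.5 kcal/mol at PBE0-D3(BJ)/def2-SVP//B3LYP-D3(BJ)/def2-SVP in the gas phase, in electronic energy, between the separate, relaxed molecules of the two sides. Put as a shift, from B3LYP-D3(BJ)/def2-SVP to PBE0-D3(BJ)/def2-SVP//B3LYP-D3(BJ)/def2-SVP the barrier, counted from the separated molecules, falls by 1.7 kcal/mol; both barriers are in electronic energy in the gas phase.

What about a level that differs in both functional and basis set? The next single point yields a barrier of 15.1 kcal/mol at M06-2X/6-311+G(d,p)//B3LYP-D3(BJ)/def2-SVP in the gas phase, in electronic energy, above the separated molecules, paired with a reaction energy of -31.8 kcal/mol at M06-2X/6-311+G(d,p)//B3LYP-D3(BJ)/def2-SVP in the gas phase, in electronic energy, between the separate, relaxed molecules of the two sides. Set against the starting value, from B3LYP-D3(BJ)/def2-SVP to M06-2X/6-311+G(d,p)//B3LYP-D3(BJ)/def2-SVP the barrier, counted from the separated molecules, rises by 5.4 kcal/mol; both barriers are in electronic energy in the gas phase.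

Keep that basis set and swap the functional once again. The calculation now comes to a barrier of 15.5 kcal/mol at ωB97X-D/6-311+G(d,p)//B3LYP-D3(BJ)/def2-SVP in the gas phase, in electronic energy, above the separated molecules, paired with a reaction energy of -29.2 kcal/mol at ωB97X-D/6-311+G(d,p)//B3LYP-D3(BJ)/def2-SVP in the gas phase, in electronic energy, between the separate, relaxed molecules of the two sides. As a shift, from B3LYP-D3(BJ)/def2-SVP to ωB97X-D/6-311+G(d,p)//B3LYP-D3(BJ)/def2-SVP the barrier, counted from the separated molecules, rises by 5.8 kcal/mol; both barriers are in electronic energy in the gas phase.

One swap remains: the same functional with another basis set. That level yields a barrier of 17.5 kcal/mol at ωB97X-D/def2-TZVP//B3LYP-D3(BJ)/def2-SVP in the gas phase, in electronic energy, above the separated molecules, paired with a reaction energy of -27.0 kcal/mol at ωB97X-D/def2-TZVP//B3LYP-D3(BJ)/def2-SVP in the gas phase, in electronic energy, between the separate, relaxed molecules of the two sides. As a shift, from B3LYP-D3(BJ)/def2-SVP to ωB97X-D/def2-TZVP//B3LYP-D3(BJ)/def2-SVP the barrier, counted from the separated molecules, rises by 7.8 kcal/mol; both barriers are in electronic energy in the gas phase.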